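The methyl member: `C[C:6](=[CH2:5])[C:4](F)=[CH2:1].C[CH:9]=[O:3]>>C[C:6]1=[C:4](F)[CH2:1][C@H:9](C)[O:3][CH2:5]1`

The methoxymethyl member: `C[C:6](=[CH2:5])[C:4](F)=[CH2:1].COC[CH:9]=[O:3]>>COC[C@H:9]1[CH2:1][C:4](F)=[C:6](C)[CH2:5][O:3]1`

One class holds both reactions shown: taken from left to right as drawn, either one is a hetero-Diels-Alder reaction of a diene with a heterodienophile.

The one change between the two reactions is the group on C9: methyl in the methyl member, methoxymethyl in the methoxymethyl member. Left-hand side of each member: the same diene, with C1 and C5 as its methylene ends, fluorine on C4 and a methyl group on C6, plus an aldehyde whose carbonyl is C9 double-bonded to O3. Right-hand side of each: one molecule, a six-membered ring running C1, C4, C6, C5, O3, C9. Two bonds form: C1-C9 and C5-O3. C4-C6 rises to a double bond, the ring's one carbon-carbon double bond. C1-C4 drops to a single bond, C6-C5 drops to a single bond, and C9-O3 drops to a single bond, so both diene double bonds and the carbonyl double bond are gone. Note for later: the changed group stands directly on C9, an atom whose bonds change, on both sides: on the carbonyl carbon at left, on the ring carbon between C1 and O3 at right. In the methoxymethyl member, the group's methylene is bonded to C9, and its ether oxygen and terminal methyl lie further off, outside the ring.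

One definition serves both members: right-hand side less left-hand side, taken between the separate, relaxed molecules of the two sides; neither the kind of energy nor the medium changes: each number is an electronic reaction energy in the gas phase; two reaction energies within 1.0 kcal/mol of each other are too close to call; otherwise the more negative one is named as the lower; the four numbers rest on the structures optimised at B3LYP-D3(BJ)/def2-SVP. For the reaction energy at B3LYP/def2-SVP the calculation returns -22.7 kcal/mol for the methyl member and -24.8 kcal/mol for the methoxymethyl member: a difference of 2.1 kcal/mol, and the methoxymethyl member lies lower. The methyl member has a reaction energy of -27.7 kcal/mol at B3LYP-D3(BJ)/def2-SVP, the methoxymethyl member one of -30.6 kcal/mol; the difference comes to 2.9 kcal/mol, and the lower value belongs to the methoxymethyl member. The difference, the methoxymethyl member's reaction energy less the methyl member's, is what a formal exchange would cost or give: the methoxymethyl member's reaction forwards together with the methyl member's backwards. As the level changes, the methyl member's reaction energy shifts by -5.0 kcal/mol, the methoxymethyl member's by -5.8 kcal/mol; that takes the difference from -2.1 kcal/mol to -2.9 kcal/mol: a change of 0.8 kcal/mol. For 1,499 counted pairs from 1,358 reactions of the class, by size, reaction energies shift by 6.8 kcal/mol in the median and differences change by 0.4 kcal/mol; eight in ten differences change by no more than 1.3 kcal/mol; for the 1,148 pairs that can be ranked at B3LYP/def2-SVP, the ranking at B3LYP-D3(BJ)/def2-SVP is the same in 1,013, reversed in 6 and too close to call in 129; the pairs counted for the class include this pair. In the case of one more pair from this class, the difference at B3LYP/def2-SVP serves as the estimate at B3LYP-D3(BJ)/def2-SVP, to within 1.3 kcal/mol eight times out of ten; the lower member stays the lower in 1,013 of 1,148 pairs that can be ranked; single reaction energies are shifted at least twice as much, 6.8 kcal/mol against 0.4 kcal/mol in the median; the counts compare one setting with the other and give no verdict on either level. This pair: a change of 0.8 kcal/mol in the difference, within the 1.3 kcal/mol that covers eight pairs in ten; the ranking is the same both times: the methoxymethyl member lies lower at B3LYP/def2-SVP and at B3LYP-D3(BJ)/def2-SVP.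

How often such an estimate holds was counted on some computed cases of the class; for further cases it may hold less often.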